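Which groups sit at the reacting atoms? One carbon of a carbon-carbon double bond carries two hydroxyl groups, and the other carries an amino group and a carboxyl group: `O=[C:9](O)[C:6](=[C:7](O)O)[NH2:8]>>O=[C:9](O)[C:7](O)(O)[C-:6]=[NH2+:8]`.

A class here gathers steps in which the same bonds change; in this step a carbon-carbon bond forms, a carbon-carbon bond breaks, a carbon-nitrogen single bond becomes a double bond and a carbon-carbon double bond becomes a single bond; its fellow members are steps that start from one molecule, from a public data set, recomputed here. In the steps of one class the same bonds change and the same ones share an atom; the members have at most 10 non-hydrogen atoms.

Where do the labels fall? The reactant is a single molecule of eight non-hydrogen atoms. C6 bears the amino nitrogen N8 and the carboxyl carbon C9, and it is double-bonded to C7. C7 bears the two hydroxyl groups.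

Which bonds change between these atoms? The carboxyl group exchanges one carbon partner for the other: C9-C6 breaks and C7-C9 forms. C7-C6 drops to a single bond. C6-N8 rises to a double bond.

What do the reacting atoms form at the saddle point? C6, C7 and C9 form a three-membered ring there, and N8 lies outside it.

What is new in the product? C7 now bears the carboxyl group beside its two hydroxyl groups and C6, all through single bonds. C6 is bonded to C7 and N8 alone and carries a formal negative charge, while N8 carries a formal positive charge.

Both barriers count from the minimum at the reactant end of the path, at B3LYP-D3(BJ)/def2-SVP in the gas phase, with geometries and harmonic frequencies of that level; in this class one molecule passes through the saddle point. A barrier with zero-point energy is the electronic barrier plus the change in the energy that vibrations retain at absolute zero. For this step the calculation gives 66.7 kcal/mol in electronic energy and 64.6 kcal/mol with zero-point energy: its correction is -2.1 kcal/mol. Over 110 counted steps of the class: a median correction of -2.0 kcal/mol, -2.6 kcal/mol to -1.6 kcal/mol for four in five; this step's correction lies inside that range. With only the electronic barrier of a further step in hand: take off 2.0 kcal/mol, keep 0.6 kcal/mol as margin; at least four of five counted steps lay inside. On this step the rule predicts 64.7 kcal/mol, the calculation finds 64.6 kcal/mol, 0.1 kcal/mol away, inside the margin.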